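`CN(C(=O)c1ccc(-c2ccc(C(F)(F)F)cc2)cc1)[C@H]1CCN(C(=O)N2CC[C@@H]([N:3](C)[CH:6]3[CH2:2][CH2:1][O:4][CH2:5][CH2:7]3)C2)C1`

Next to the moving part stands a tertiary amine nitrogen, N3, which bears a methyl group and a five-membered ring; the nitrogen of that ring belongs to a urea leading to a second five-membered ring, and an amide on that ring carries a biaryl group with a terminal trifluoromethyl group: `CN(C(=O)c1ccc(-c2ccc(C(F)(F)F)cc2)cc1)[C@H]1CCN(C(=O)N2CC[C@@H]([N:3](C)[CH:6]3[CH2:2][CH2:1][O:4][CH2:5][CH2:7]3)C2)C1`. No bond forms or breaks: this is a tetrahydropyran ring leaving its chair. The moving part, C2-C1-O4-C5-C7-C6, is a saturated six-membered ether closed by the bond C6-C2, with N3 attached at C6, across the ring from O4. The origin of both geometries and energies is the neural network potential OrbMol v2.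

The forecaster took the ordinary chair-to-twist inversion of a saturated six-membered ether as the baseline. Replacing a methylene with O4 was judged to remove some eclipsing, yet the shorter carbon-oxygen bonds were taken to tighten the ring, leaving the barrier about that of the all-carbon ring or slightly above it. The crest was pictured as a half-chair-like geometry with several ring atoms approaching a plane, and the path was thought to flatten near O4, where eclipsing cost least, sparing the substituted C6. N3 was seen to start free of axial contacts and to stay pseudo-equatorial in the twist-boat, adding only a little from crowding against the hydrogens on C2 and C7. The neighbouring five-membered ring, the urea and the biaryl amide were counted as spectators, too far away to favour the twist form. Across the ring, the nitrogen lone pair was given no useful interaction with O4, only mild repulsion if a boat-like shape brought them nearer.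

The account follows the ring through the chair, the top and the twist-boat. The chair is the one in which N3 on C6 is equatorial. The ring begins as a chair and ends as a twist-boat, and the ring's puckering amplitude moves from 0.57 Å through 0.59 Å at the top to 0.79 Å. Barriers start from the starting form, as gas-phase electronic energy. The inversion begins with a climb of 10.5 kcal/mol to the saddle point. The path started from a single starting conformer. The step ends 5.0 kcal/mol above its start, leaving 5.5 kcal/mol for the reverse step. The potential aims to copy ωB97M-V with def2-TZVPD. For the barrier the guess came to 10.8 kcal/mol, 0.3 kcal/mol too high, and the forecast of 5.9 kcal/mol for the end minus the start lay 0.9 kcal/mol too high. The other chair lies beyond this step and was left out.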